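Start with the groups on the reacting atoms, as you can read them off the drawing: `C#[C:8][CH2:9][CH:7](C)[C:3](C)=O>>C[CH:7]=[CH2:9].C#[C:8][C:3](C)=O`. Its class: steps of two public data sets, computed anew, in which bonds between the same elements form, break and change their order in the same pattern.

What do you see on the left? One open-chain molecule, a ketone with a terminal alkyne at the other end of its chain. C3 is the carbonyl carbon: it bears the oxygen and a methyl group, and its remaining bond runs to C7. C7 bears one hydrogen and a methyl group, and it is bonded to both C3 and C9. C9 is a methylene carbon that links C7 to C8. C8 is the inner carbon of the alkyne, joined by the triple bond to the carbon that carries the terminal hydrogen. So the four reacting atoms lie in a row along the chain: C3, C7, C9, C8.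

How many bonds are involved? Two break, one forms, and a fourth changes its order. C7-C3 breaks. C9-C8 breaks. C3-C8 forms, a new bond between the two ends of that row. C7-C9 rises to a double bond. At the saddle point, C3, C7, C9 and C8 form a ring of four atoms.

What comes out on the right? Two molecules. One is propene, whose new double bond joins C7, with its hydrogen and methyl group, to C9, with its two hydrogens. The other is a ketone in which the carbonyl carbon C3, with its oxygen and methyl group, is bonded directly to the alkyne carbon C8. The triple bond and the carbonyl group are drawn on both sides of the arrow.

Electronic energies in the gas phase, barriers from the minimum at the reactant end of the path; both levels on geometries from B3LYP-D3(BJ)/def2-SVP. This step's barrier reads 86.7 kcal/mol at B3LYP/def2-SVP and 86.7 kcal/mol at B3LYP-D3(BJ)/def2-SVP, a move by 0.0 kcal/mol. The class's own record, 413 steps computed alike: a median move of -0.5 kcal/mol, eight of ten from -1.3 kcal/mol to +0.1 kcal/mol: this step lies inside that span. Between B3LYP/def2-SVP and B3LYP-D3(BJ)/def2-SVP the class's median move is small, -0.5 kcal/mol: on a next step of this class computed alike it is the allowance that counts: 0.8 kcal/mol around the barrier at B3LYP/def2-SVP with the median added, as in eight of ten or more of these steps. For this step too the sum came within the allowance: 86.2 kcal/mol, 0.5 kcal/mol from its barrier at B3LYP-D3(BJ)/def2-SVP; with nothing added the two barriers lie 0.0 kcal/mol apart; this step is one of the 413 steps counted.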